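Which groups sit on or next to the reacting atoms can be read off the step as drawn: `CCC[C@@H]1C[C@H:8]2[CH:2]=[N:6][C@@H:4]1[N:7]=[N:5]2>>CCC[C@@H]1C[CH:8]=[CH:2][N:6]=[CH:4]1.[N:5]#[N:7]`.

As drawn, from left to right, this step is a retro-Diels-Alder loss of dinitrogen from the bridged adduct of an azine and an alkene or allene.

What sits at the two carbons that hold the nitrogen bridge? C4 and C8 each carry one hydrogen. The propyl group stands on the ring carbon next to C4, and a methylene group stands next to C8. Both C4 and C8 are drawn as stereocentres.

What is the molecule on the reactant side? It is a single bicyclic molecule, in which two bridgehead carbons are joined by three bridges of two atoms each. One bridge is a pair of nitrogens, one is a carbon and a nitrogen joined by a double bond, and the third is the methylene carbon with the propyl-bearing carbon.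

Which bonds are gone on the product side? C8-N5 and N7-C4 break, and with them the nitrogen pair is cut from the carbon skeleton.

What becomes of the bonds next to those two? N5-N7 rises to a triple bond. C8-C2 rises to a double bond, and so does C4-N6. N6-C2 drops to a single bond.

What stands on the product side? There are two molecules. One is dinitrogen, made of N5 and N7. The other is a single ring of six atoms, five carbons and one nitrogen, where N6-C2 stands between the two double bonds, and neither C4 nor C8 is a stereocentre.

Both reaction energies are differences between the separate, relaxed molecules of the two sides, product side less reactant side; in this class one molecule becomes two; a single level serves throughout, B3LYP-D3(BJ)/def2-SVP in the gas phase, for geometries and harmonic frequencies too; free energies are for ideal gases at 298.15 K, each species at 1 atm.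

This step's reaction energy: -29.6 kcal/mol in electronic energy, -45.4 kcal/mol in free energy; the correction is -15.8 kcal/mol.

By itself the entropy term is -13.0 kcal/mol: each of the two products has translation and rotation of its own, where the one reactant had a single share; the remaining -2.8 kcal/mol of the correction comes from zero-point energy and thermal enthalpy.

Over all 8,144 computed steps in which one molecule becomes two, whatever their class, none larger than 24 non-hydrogen atoms, the median correction is -15.1 kcal/mol, four in five from -17.1 kcal/mol to -13.3 kcal/mol; so a step of no known class is estimated by its electronic reaction energy less 15.1 kcal/mol, with 2.0 kcal/mol as the margin. That margin comes from the steps counted, most of which lose a small molecule, and does not hold for every class: many steps that split a molecule take off about 18 kcal/mol.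

For the 538 steps counted in this class alone the correction has a median of -15.3 kcal/mol and spans -15.8 kcal/mol to -14.9 kcal/mol in four cases of five; the step told here stands at the lower end of that range.

The reaction energy in free energy of a further step of this class is estimated by its electronic reaction energy less 15.3 kcal/mol, the margin being 0.5 kcal/mol, as far as that range reaches from the median; both margins are on the correction between the two kinds of energy, neither on the level's own error.

This step by the coarser rule: -44.7 kcal/mol, against -45.4 kcal/mol from the calculation, a gap of 0.7 kcal/mol, inside that rule's margin of 2.0 kcal/mol.

Worked with the class's median, -29.6 kcal/mol less 15.3 kcal/mol comes to -44.9 kcal/mol, 0.5 kcal/mol from the computed -45.4 kcal/mol, inside the class's margin of 0.5 kcal/mol; of the two the class's rule lands nearer.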